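We start at the reactant end of the path, with two molecules on the board and every bond still as drawn. Here is the whole reaction, left to right: `O=[N+]([O-])c1ccc([C:2]#[N+:5][CH2-:9])cc1.C/[CH:8]=[CH:4]\C=O>>C[C@@H:8]1[CH2:9][N:5]=[C:2](c2ccc([N+](=O)[O-])cc2)[C@@H:4]1C=O`. As drawn, from left to right, this step is a 1,3-dipolar cycloaddition of a nitrile ylide to an alkene.

Let us read the left-hand side atom by atom. In the nitrile ylide the chain runs C2, N5, C9. C2 carries a benzene ring, and that ring has its nitro group in the position across from C2. N5 is drawn with a plus sign and C9, a methylene end, with a minus sign. In the alkene the double bond joins C8 and C4. C8 carries a methyl group and C4 carries an aldehyde group.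

Now the right-hand side. The product as drawn holds a five-membered ring, with one nitrogen and four carbons in it. Tracing it by the labels, we walk from C2 to C4, on to C8, on to C9, to N5 and back to C2. Two bonds form, C2-C4 and C9-C8, while C4-C8 drops to a single bond and C2-N5 drops from a triple to a double bond. The methyl group stays on C8, the aldehyde group stays on C4, and the benzene ring with its nitro group stays on C2. C9 ends up as a ring methylene, bonded to N5 and to C8.

We fix our terms for the board. Our convention: the level is B3LYP-D3(BJ)/def2-SVP in the gas phase, the energies are given in electronic energy and a barrier is counted from the complex of the two partners, unless something else is named. Also, by bond order is meant the Wiberg bond order in the IAO basis, by charge the IAO charge.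

Now we put one finger on C2 and C4, and another on C9 and C8. Along the computed path, 26% into the stretch of the path in which the bonds change, the electronic energy at B3LYP-D3(BJ)/def2-SVP in the gas phase stands at 5.6 kcal/mol above the complex of the two partners; C2-C4 is 2.60 Å long (bond order 0.11), C9-C8 is 2.49 Å long (0.20).

Where on this path does the transition state lie? In the calculation, the transition state comes at 32% of the stretch of the path in which the bonds change.

How high does it stand? The calculation finds a barrier that comes to 5.9 kcal/mol in electronic energy above the complex of the two partners at B3LYP-D3(BJ)/def2-SVP in the gas phase. Beside that barrier stands a barrier that comes to 7.2 kcal/mol in electronic energy above the complex of the two partners at ωB97M-V/def2-TZVP//B3LYP-D3(BJ)/def2-SVP in the gas phase.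

How far have the two forming bonds come by the transition state, in bond order? The two forming bonds have made 21% of their change in bond order at the transition state, on average: by that measure (under 40% early, over 60% late) it is early; where it lies on the way, in per cent of the stretch, is another measure. The path runs in one stage.

We move along the path and keep our fingers on the same atoms, C2 and C4, C9 and C8. Then, in the computed profile, 75% into the stretch of the path in which the bonds change, the electronic energy at B3LYP-D3(BJ)/def2-SVP in the gas phase stands at 23.4 kcal/mol below the complex of the two partners; C2-C4 is 2.12 Å long (bond order 0.64), C9-C8 is 1.66 Å long (0.90).

In the calculation, from the point at 75% of that stretch the energy has 34.9 kcal/mol yet to fall to the minimum at the product end of the path. The computed step comes out with a reaction energy of -58.3 kcal/mol in electronic energy between the minima at the two ends of the path at B3LYP-D3(BJ)/def2-SVP in the gas phase. For steps of this kind the more reliable ωB97M-V/def2-TZVP puts the reaction energy about 8 kcal/mol lower than B3LYP-D3(BJ)/def2-SVP does, which would make it about -66 kcal/mol for this step.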